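For the step `CC(C)(C)[C:9]1=[CH:8][CH:2]=[CH:6][CH2:3][S:4]1>>CC(C)(C)[C:9](/[CH:8]=[CH:2]\[CH:6]=[CH2:3])=[S:4]`, which bonds change, where does the transition state lie and what does the climb cost?

The reactant is a six-membered ring that holds one sulfur atom. A tert-butyl group sits on C9, the ring carbon bonded to S4, and C3, the other ring neighbour of S4, is a methylene carbon with no substituent. C9 is doubly bonded to C8, and C2 is doubly bonded to C6. The step drawn here, read from left to right, is a six-electron ring opening of a 2H-thiopyran, in which the bond from sulfur to the saturated ring carbon breaks, to an open-chain thiocarbonyl compound with a cis middle double bond. S4-C3 is the one bond that breaks. S4-C9 rises to a double bond, and so do C3-C6 and C2-C8, while C6-C2 and C8-C9 each drop to a single bond.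

The forecaster reasoned that this shift of bonds should pass over one concerted transition state with no intermediate, in a single stage. It argued that the ring would keep a strong carbon-sulfur single bond and that the open form would trade it for a weak carbon-sulfur double bond. The forecaster concluded that the opening would be uphill. It reasoned that an uphill step should place its transition state close to the product side, and it judged that transition state to be late. The forecaster judged the barrier by setting the cost of building a thiocarbonyl group against a mild relief around the tert-butyl group on C9.

Turning to the calculation, unless something else is named, an energy here is an electronic energy at B3LYP-D3(BJ)/def2-SVP in the gas phase and a barrier is counted from the minimum at the reactant end of the path. Bond orders are Wiberg bond orders in the IAO basis. S4-C3 is the bond to follow along the path, and once 5% of the stretch of the path in which the bonds change lies behind, the electronic energy at B3LYP-D3(BJ)/def2-SVP in the gas phase has come to 9.5 kcal/mol above the minimum at the reactant end of the path; S4-C3 measures 1.98 Å (bond order 0.93).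

Where does the transition state lie? The transition state comes at 68% of the stretch of the path in which the bonds change. The blind forecast that the transition state would be late holds: judged by how far the bond change has come at the transition state, 74% (under 40% early, over 60% late), the transition state is late; the per cent of the stretch says where it lies on the way, which is another measure.

How high does it stand? The calculation gives a barrier of 35.6 kcal/mol in electronic energy above the minimum at the reactant end of the path at ωB97M-V/def2-TZVP//B3LYP-D3(BJ)/def2-SVP in the gas phase. The path itself carries a barrier of 27.7 kcal/mol in electronic energy above the minimum at the reactant end of the path at B3LYP-D3(BJ)/def2-SVP in the gas phase. The blind forecast of 33.0 kcal/mol for the barrier in electronic energy above the minimum at the reactant end of the path at B3LYP-D3(BJ)/def2-SVP in the gas phase turned out 5.3 kcal/mol too high. As to the profile as a whole, the blind forecast that the path would run in one stage holds: the path has a single stage.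

S4-C3 is the bond to read once more: once 99% of the stretch of the path in which the bonds change lies behind, the electronic energy at B3LYP-D3(BJ)/def2-SVP in the gas phase has come to 25.9 kcal/mol above the minimum at the reactant end of the path; S4-C3 measures 2.89 Å (bond order 0.12). The path goes on beyond the point at 99% of that stretch: the energy there is still 4.2 kcal/mol above the minimum at the product end of the path. The step has a reaction energy of 21.7 kcal/mol in electronic energy between the minima at the two ends of the path at B3LYP-D3(BJ)/def2-SVP in the gas phase.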